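`CC(=O)[N-:1]/[N+:5](C)=[N:2]/C.C1[CH:7]=[CH:6]1`

We have two bonds to make, N2-C7 and N1-C6, and the drawing marks none to break outright: `CC(=O)[N-:1]/[N+:5](C)=[N:2]/C.C1[CH:7]=[CH:6]1>>CC(=O)[N:1]1[N:5](C)[N:2](C)[C@@H:7]2C[C@H:6]12`.

The step drawn here, read from left to right, is a 1,3-dipolar cycloaddition of an azimine to an alkene.

Let us read the left side of the board. In `C/[N:2]=[N+:5](\C)[N-:1]C(C)=O` the three nitrogens form a chain, N1, N5, N2, with N5 in the middle. N1 carries the acetyl group and the formal negative charge. N5 carries a methyl group and the formal positive charge, and it is doubly bonded to N2, which carries the other methyl group. The two formal charges cancel, so this partner is neutral overall.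

The alkene `[CH:6]1=[CH:7]C1` is a three-membered ring. C7 and C6 are its two alkene carbons, joined by a double bond, and the methylene group is bonded to both of them.

Now the right side. The product `CC(=O)[N:1]1[C@H:6]2C[C@H:7]2[N:2](C)[N:5]1C` holds a five-membered ring fused to a three-membered ring. In it N1 is bonded to N5 and C6, and N2 is bonded to N5 and C7. N2-N5 drops to a single bond, and C7-C6 drops to a single bond. The formal charges on N1 and N5 are gone. The acetyl group stays on N1, the methyl groups stay on N5 and N2, and the methylene group stays bonded to C7 and C6. Each new bond joins a nitrogen to a carbon of the alkene.

The drawing tells us which atoms end up bonded and gives us no energies, so we turn to the calculation and follow its endo path. Energies are given in electronic energy at B3LYP-D3(BJ)/def2-SVP in the gas phase, unless something else is named, and a barrier is counted from the complex of the two partners. The charges are IAO charges and the bond orders are of Wiberg's kind, in the IAO basis. The path has a single stage.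

Let us look at the pairs N2 with C7 and N1 with C6: at 25% of the stretch of the path in which the bonds change the electronic energy at B3LYP-D3(BJ)/def2-SVP in the gas phase is 4.7 kcal/mol above the complex of the two partners, with N2-C7 at 2.36 Å (bond order 0.18), N1-C6 at 2.35 Å (0.17).

Where does the transition state lie? The transition state comes at 39% of the stretch of the path in which the bonds change. Judged by how far the bond changes have come, the transition state is early.

How high does the saddle point stand? The calculation gives a barrier of 5.8 kcal/mol in electronic energy above the complex of the two partners at B3LYP-D3(BJ)/def2-SVP in the gas phase. Beside it we place a barrier of 10.0 kcal/mol in electronic energy above the complex of the two partners at ωB97M-V/def2-TZVP//B3LYP-D3(BJ)/def2-SVP in the gas phase.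

We now read N2-C7 and N1-C6 again: at 50% of the stretch of the path in which the bonds change the electronic energy at B3LYP-D3(BJ)/def2-SVP in the gas phase is 4.6 kcal/mol above the complex of the two partners, with N2-C7 at 2.05 Å (bond order 0.46), N1-C6 at 2.08 Å (0.41). The point at 50% of that stretch is not the path's end: its energy stands 56.7 kcal/mol above the minimum at the product end of the path. The step as drawn comes with a -52.1 kcal/mol reaction energy in electronic energy between the minima at the two ends of the path at B3LYP-D3(BJ)/def2-SVP in the gas phase.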